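Start from the drawing: `C/[N+:7]([O-:2])=[CH:9]/c1ccccc1F.CS[C:1]#[C:6]C>>CS[C:1]1=[C:6](C)[C@H:9](c2ccccc2F)[N:7](C)[O:2]1`. N7 carries a methyl group and O2, and it is doubly bonded to C9, which carries one hydrogen and a phenyl ring with fluorine ortho to C9. In the other molecule C1 and C6 are triply bonded; C1 carries a methylthio group and C6 a methyl group. Two bonds form, C9-C6 and O2-C1. C9-N7 drops to a single bond, and C6-C1 stands as a double bond in the product. The product holds a five-membered ring.

The step drawn here, read from left to right, is a 1,3-dipolar cycloaddition of a nitrone to an alkyne.

How high is the barrier of this step? That question has no answer until two others are settled: which kind of energy is meant, and from which zero is it counted? What follows is electronic energy at ωB97M-V/def2-TZVP on geometries from B3LYP-D3(BJ)/def2-SVP in the gas phase, with each barrier counted from the separated molecules, wherever nothing else is named. The calculation puts the saddle point at a barrier of 16.3 kcal/mol in electronic energy above the separated molecules at ωB97M-V/def2-TZVP//B3LYP-D3(BJ)/def2-SVP in the gas phase.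

What does each further term do to that figure? Zero-point energy comes in next, and the saddle point stands at a barrier of 17.3 kcal/mol in electronic energy with zero-point energy above the separated molecules at ωB97M-V/def2-TZVP//B3LYP-D3(BJ)/def2-SVP in the gas phase. The next kind of energy is enthalpy, with a barrier of 16.8 kcal/mol in enthalpy above the separated molecules at ωB97M-V/def2-TZVP//B3LYP-D3(BJ)/def2-SVP in the gas phase. The free energy of activation is the difference in Gibbs free energy between the saddle point and the starting state, the quantity that enters the rate constant. For this step the computed value is a barrier of 31.2 kcal/mol in free energy (harmonic, 1 atm) above the separated molecules at ωB97M-V/def2-TZVP//B3LYP-D3(BJ)/def2-SVP in the gas phase. The same shift can be read at the geometry level: going from electronic energy to free energy (harmonic, 1 atm) at B3LYP-D3(BJ)/def2-SVP in the gas phase raises the barrier, counted from the separated molecules, by 14.9 kcal/mol.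

What rests on the treatment of the low modes? Their treatment after Grimme brings a barrier of 31.7 kcal/mol in free energy (low modes after Grimme, 1 atm) above the separated molecules at ωB97M-V/def2-TZVP//B3LYP-D3(BJ)/def2-SVP in the gas phase. And what of the standard state? The harmonic treatment then gives a barrier of 29.3 kcal/mol in free energy (harmonic, 1 M) above the separated molecules at ωB97M-V/def2-TZVP//B3LYP-D3(BJ)/def2-SVP in the gas phase. With both choices in place the count stands at a barrier of 29.8 kcal/mol in free energy (low modes after Grimme, 1 M) above the separated molecules at ωB97M-V/def2-TZVP//B3LYP-D3(BJ)/def2-SVP in the gas phase.

All of these start from the separated molecules. What happens if the count starts from the complex of the two partners? The saddle point then has a barrier of 24.4 kcal/mol in electronic energy above the complex of the two partners at ωB97M-V/def2-TZVP//B3LYP-D3(BJ)/def2-SVP in the gas phase. In free energy the same zero brings a barrier of 25.9 kcal/mol in free energy (harmonic, 1 atm) above the complex of the two partners at ωB97M-V/def2-TZVP//B3LYP-D3(BJ)/def2-SVP in the gas phase.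

How far apart do the two zeros lie? Counted from the complex of the two partners the barrier in electronic energy at B3LYP-D3(BJ)/def2-SVP in the gas phase is 12.1 kcal/mol higher than counted from the separated molecules. The depth of the complex is no sharp number here: in a double-zeta basis close partners borrow each other's basis functions, and that lowers both the complex and the transition state by a few kcal/mol against the separated molecules.

Where does the step lead, once the ring has closed?

The step has a reaction energy of -30.3 kcal/mol in electronic energy between the minima at the two ends of the path at B3LYP-D3(BJ)/def2-SVP in the gas phase.

The step has a reaction energy of -38.1 kcal/mol in electronic energy between the minima at the two ends of the path at ωB97M-V/def2-TZVP//B3LYP-D3(BJ)/def2-SVP in the gas phase.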